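`FC(F)[C:6]1=[CH:7][C@@H:1](c2ccccc2)[N:2]=[N:3][CH2:5]1>>FC(F)[C:6](/[CH:7]=[CH:1]/c1ccccc1)=[CH2:5].[N:2]#[N:3]`

`N#CC[C:6]1=[CH:7][C@@H:1](c2ccccc2)[N:2]=[N:3][CH2:5]1>>N#CC[C:6](/[CH:7]=[CH:1]/c1ccccc1)=[CH2:5].[N:2]#[N:3]`

Read from left to right, both reactions drawn here are of one class: each is a retro-Diels-Alder loss of dinitrogen from a 3,6-dihydropyridazine to a diene.

What stays the same in both reactions: the reactant is a six-membered ring of four carbons and two adjacent nitrogens, with one nitrogen-nitrogen double bond, one carbon-carbon double bond and a phenyl group on a stereocentre. Going round the ring: C1 carries the phenyl group and one hydrogen and is the stereocentre; it is bonded to N2, N2 is double-bonded to N3, N3 is bonded to the methylene carbon C5, C5 is bonded to C6, C6 is double-bonded to C7, and C7 closes back onto C1.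

Two bonds break, C1-N2 and C5-N3, which sets N2 and N3 free as dinitrogen. No new bond forms between atoms that were apart. The rest is a reshuffle of the drawn double bonds: C1-C7 rises to a double bond, C6-C5 rises to a double bond, C7-C6 drops to a single bond, and N3-N2 ends as the triple bond of dinitrogen.

The one group that is changed sits on C6. In the difluoromethyl member it is a carbon bearing two fluorines and one hydrogen; in the cyanomethyl member it is a methylene carrying a cyano group. C6 is in neither breaking bond, but it stands directly next to C5, an atom that loses a bond.

Each member gives dinitrogen and an open-chain diene. C5 is a terminal methylene on C6, C6 still carries the changed group, and C7 links C6 to C1, which still carries the phenyl group. The C1-C7 double bond is drawn trans.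

A barrier means, for both members, the height above the reactant at its lowest located minimum; two barriers that lie 1.0 kcal/mol or less apart count as too close to call; one set of geometries, from B3LYP-D3(BJ)/def2-SVP, serves both kinds of energy, and the harmonic frequencies come from there too; the level and the medium stay the same throughout: B3LYP-D3(BJ)/def2-SVP, in the gas phase; zero-point-corrected means that the zero-point energy of the harmonic vibrations is added to the electronic energy.

For the difluoromethyl member the barrier in electronic energy is 6.1 kcal/mol, for the cyanomethyl member it is 7.5 kcal/mol; the gap is 1.4 kcal/mol, and the lower barrier is the difluoromethyl member's.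

The difluoromethyl member comes to a barrier of 4.6 kcal/mol in the zero-point-corrected energy, the cyanomethyl member to one of 5.6 kcal/mol: 1.0 kcal/mol apart, and so too close to call.

The barriers move by -1.5 kcal/mol for the difluoromethyl member and by -1.9 kcal/mol for the cyanomethyl member between electronic energy and the zero-point-corrected energy; the gap, the cyanomethyl member's barrier less the difluoromethyl member's, goes from +1.4 kcal/mol to +1.0 kcal/mol: a move of 0.4 kcal/mol.

Across 315 counted pairs of 253 reactions in this class, by size, the median move is 1.8 kcal/mol for a barrier and 0.1 kcal/mol for a gap, and eight gaps of ten move by 0.3 kcal/mol or less; the order that is called in electronic energy, in 144 pairs, stands in the zero-point-corrected energy in 131, is turned round in none and is too close to call in 13; the count holds this pair too.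

When a further pair of the class is taken up, the estimate of the gap in the zero-point-corrected energy is the gap in electronic energy, to within 0.3 kcal/mol in eight cases of ten; the barriers themselves move at least twice as far: 1.8 kcal/mol in the median against 0.1 kcal/mol; the 0.3 kcal/mol comes from the spread of the gaps' moves and holds nothing of the error of the harmonic treatment.

This pair's gap moves by 0.4 kcal/mol, beyond the 0.3 kcal/mol that eight of ten keep; the pair's order, called in electronic energy, comes too close to call in the zero-point-corrected energy.

How often such an estimate holds was counted on some computed cases of the class; for further cases it may hold less often.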